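`CN1[CH2:1][CH:9]=[C:4](c2ccc(Br)cc2)[CH2:7]1`

What does it take to make H1-H7 and to break H1-C1 and C7-H7 in `CN1[CH2:1][CH:9]=[C:4](c2ccc(Br)cc2)[CH2:7]1>>Cn1[cH:1][cH:9][c:4](-c2ccc(Br)cc2)[cH:7]1.[H][H]`?

The step drawn here, read from left to right, is a loss of dihydrogen from a five-membered ring (a 1,4-elimination across the ring).

Let us read the left-hand structure slowly, atom by atom. It is a five-membered ring of one nitrogen and four carbons. The nitrogen carries a methyl group and is bonded to C1 and to C7, so these two carbons stand on either side of it. C1 and C7 are not bonded to each other: the ring links them through the nitrogen on one side and through C9 and C4 on the other. Both are methylene carbons. C1 bears H1 and one other hydrogen, and C7 bears H7 and one other hydrogen. C1 is bonded to C9, C7 is bonded to C4, and the one double bond of the ring lies between C9 and C4. C9 bears a single hydrogen. C4 bears no hydrogen; it carries a phenyl ring with a bromine para to the point of attachment. No bond of that aryl group or of the methyl group stands among those that change.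

Now the changes, one at a time. H1-C1 breaks, and C7-H7 breaks, which takes one hydrogen from each methylene carbon. H1-H7 forms between those two hydrogens, and this new bond gives the dihydrogen on the right, `[H][H]`. Inside the ring, C9-C4 drops to a single bond, C1-C9 rises to a double bond, and C4-C7 rises to a double bond. The ring that results, in `Cn1[cH:1][cH:9][c:4](-c2ccc(Br)cc2)[cH:7]1`, is a pyrrole, and C1 and C7 now bear one hydrogen each.

Counted from the reactant at its lowest located minimum; in this class one molecule passes through the saddle point; all at B3LYP-D3(BJ)/def2-SVP in the gas phase, the geometries and harmonic frequencies too. Vibrations keep half a quantum each even at absolute zero: the zero-point energy; its change on the way to the saddle point goes into the barrier. A correction of -4.5 kcal/mol leads from 45.7 kcal/mol in electronic energy to 41.2 kcal/mol with zero-point energy. 159 reactions of the class are counted: their median correction is -4.6 kcal/mol, and four of five run from -5.1 kcal/mol to -4.5 kcal/mol. Among these reactions a correction of -4.6 kcal/mol brought the electronic barrier to the one with zero-point energy, within a margin of 0.5 kcal/mol, in at least four cases in five. What the median correction gives here, 41.1 kcal/mol, misses the computed 41.2 kcal/mol by 0.1 kcal/mol: inside the margin.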